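Start with what sits on and next to the reacting atoms in this reaction: `C[C:1]1(C)[CH:2]=[CH:8][C:3](c2c(F)c(F)c(F)c(F)c2F)=[CH:4][S:9]1>>C[C:1](C)=[CH:2]/[CH:8]=[C:3](/c1c(F)c(F)c(F)c(F)c1F)[CH:4]=[S:9]`. What does sulfur carry on the left? S9 stands in a six-membered ring, with single bonds to C1 and C4. And the neighbours of sulfur? C1 is the saturated ring carbon: it bears two methyl groups and is joined to C2. C4 carries one hydrogen and has a double bond to C3. C3 bears the pentafluorophenyl group, a benzene ring with fluorine on all five of its remaining positions. What closes the ring? C2 and C8, each with one hydrogen, share a double bond, and a single bond joins C8 to C3. As drawn, from left to right, this step is a six-electron ring opening of a 2H-thiopyran, in which the bond from sulfur to the saturated ring carbon breaks, to an open-chain thiocarbonyl compound with a cis middle double bond. Now you can go through the bonds that change. Which one is lost? S9-C1 breaks, and the six-membered ring is gone. Which double bonds of the ring are given up? C2-C8 and C3-C4 each drop to a single bond. What is new in the product? It is an open chain with three double bonds. C1-C2 rises to a double bond, and C1 now bears its two methyl groups and that double bond. C8-C3 rises to a double bond in the middle of the chain, with the pentafluorophenyl group on C3. S9-C4 rises to a double bond, and S9 now stands at the end of the chain with that one bond to carbon. Measured from the reactant at its lowest located minimum, the two barriers share one level, B3LYP-D3(BJ)/def2-SVP, which also gave geometries and harmonic frequencies; the gas counts as ideal, 1 atm, 298.15 K; in this class one molecule passes through the saddle point. To the electronic barrier are added the changes in zero-point energy and thermal enthalpy and the entropy term, which is minus the temperature times the change in entropy. -1.9 kcal/mol: that is the correction of this step, whose barrier is 24.1 kcal/mol in electronic energy and 22.2 kcal/mol in free energy. -0.5 kcal/mol is the entropy term by itself: translation and nearly all rotation of the single molecule carry through to the saddle point unchanged. 53 steps counted for the class: a median correction of -1.6 kcal/mol, four in five between -2.2 kcal/mol and -1.4 kcal/mol; this step's correction lies inside that range. To estimate a further step of this class, take 1.6 kcal/mol off its electronic barrier and expect to be within 0.6 kcal/mol, as for at least four in five counted steps. Here: 22.5 kcal/mol with the median correction, 22.2 kcal/mol by the calculation: 0.3 kcal/mol apart, inside the margin. With the geometries unchanged, a better level, ωB97M-V/def2-TZVP, gives this step an electronic barrier of 31.7 kcal/mol.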